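`Clc1cccc([C:2]#[N+:9][O-:8])c1.C[C:6]#[C:4]Br>>C[c:6]1[c:2](-c2cccc(Cl)c2)[n:9][o:8][c:4]1Br`

`CC(C)[C:2]#[N+:9][O-:8].C[C:6]#[C:4]Br>>CC(C)[c:2]1[n:9][o:8][c:4](Br)[c:6]1C`

Taken from left to right as drawn, each of the two reactions is a 1,3-dipolar cycloaddition of a nitrile oxide to an alkyne.

The two reactions differ in a single group, the one on C2: a 3-chlorophenyl group in the 3-chlorophenyl member, an isopropyl group in the isopropyl member. The left-hand side of each reaction holds two separate molecules. One is the nitrile oxide, with a triple bond C2-N9, a positive formal charge on N9 and a negative formal charge on O8. The other, identical in both members, is an alkyne whose triple bond C6-C4 carries a methyl group on C6 and a bromine atom on C4. The right-hand side holds one molecule, a five-membered ring of O8, N9, C2, C6 and C4 with no formal charges. Two bonds form, C2-C6 and O8-C4, and they close the ring. C2-N9 and C6-C4, triple on the left-hand side, are double bonds on the right-hand side. As drawn, no bond between the labelled atoms is broken. The varied group sits directly on C2 on both sides, and C2 is an atom whose bonds change: on the left-hand side it is bound to the group and to N9, and on the right-hand side it is a ring atom between N9 and C6. In the 3-chlorophenyl member, C2 holds a carbon of the phenyl ring, and the chlorine stands meta to that carbon. In the isopropyl member, C2 holds the central carbon of the group, which bears two methyl groups.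

What is compared throughout is the electronic reaction energy in the gas phase; both reaction energies are defined alike: the difference between the separate, relaxed molecules of the two sides, with the left-hand side subtracted; lower means more negative or less positive, and a lower member is named only where the two differ by more than 1.0 kcal/mol; the four numbers rest on the structures optimised at B3LYP-D3(BJ)/def2-SVP.

Taken at B3LYP/def2-SVP, the reaction energy is -72.7 kcal/mol in the 3-chlorophenyl member's case and -73.8 kcal/mol in the isopropyl member's; the difference comes to 1.1 kcal/mol, and the lower value belongs to the isopropyl member.

The reaction energies at B3LYP-D3(BJ)/def2-SVP are -80.7 kcal/mol (the 3-chlorophenyl member) and -81.5 kcal/mol (the isopropyl member); neither is named as the lower, since 0.8 kcal/mol is too close to call.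

On paper, the isopropyl member's reaction forwards and the 3-chlorophenyl member's backwards add up to an exchange, whose energy is the isopropyl member's reaction energy less the 3-chlorophenyl member's.

The shifts from B3LYP/def2-SVP to B3LYP-D3(BJ)/def2-SVP are -8.0 kcal/mol (the 3-chlorophenyl member) and -7.7 kcal/mol (the isopropyl member): the difference goes from -1.1 kcal/mol to -0.8 kcal/mol, a change of 0.3 kcal/mol.

For 245 counted pairs from 172 reactions of the class, the median sizes are 6.4 kcal/mol for the shift of a reaction energy and 0.4 kcal/mol for the change of a difference; in eight pairs out of ten the change stays at 0.9 kcal/mol or less; a lower member is named at B3LYP/def2-SVP in 162 pairs; at B3LYP-D3(BJ)/def2-SVP that member stays lower in 144, gives way in none, and the call is too close in 18; this pair was itself counted for the class.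

Given a further pair from this class, the difference at B3LYP/def2-SVP is kept as the estimate at B3LYP-D3(BJ)/def2-SVP, with 0.9 kcal/mol either way covering eight cases out of ten; the ranking is kept in 144 of 162 ranked pairs; one reaction energy alone shifts by 6.4 kcal/mol in the median, at least double the 0.4 kcal/mol of a difference; the 0.9 kcal/mol reflects how the differences scatter, not how accurate either level is.

For this pair the rule is off by 0.3 kcal/mol, a miss within the 0.9 kcal/mol that covers eight pairs in ten; at B3LYP/def2-SVP the lower reaction energy belongs to the isopropyl member; at B3LYP-D3(BJ)/def2-SVP the call is too close.

How often such an estimate holds was counted on some computed cases of the class; for further cases it may hold less often.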